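The question: for the step `C=C(C)[C@H]1CC[C@@]2(C)CC[C@]3(C)C[C@@H]4[C@H](/C(CO)=C\C[C@H]3[C@H]12)[C@H]([OH:2])C[C@@H]4C.CC(C)[C:3](=O)[n+:1]1ccc(N2CCCC2)cc1.C[C:4](=O)[O-:5]>>C=C(C)[C@H]1CC[C@@]2(C)CC[C@]3(C)C[C@@H]4[C@H](/C(CO)=C\C[C@H]3[C@H]12)[C@H]([O:2][C:3](=O)C(C)C)C[C@@H]4C.C[C:4](=O)[OH:5].c1c[n:1]ccc1N1CCCC1`, how large is the barrier, and how long are O2-C3 and C3-N1 in the transition state?

The forecaster thought that the secondary ring alcohol would attack the activated carbonyl carbon C3 of the pyridinium ion. Acetate would take H2 from O2, and the pyridine would leave. The forecaster saw the drawings, the changing bonds, the method and the questions, but no number. The forecaster pictured one concerted event with a single tetrahedral-like transition state. The forecaster pictured acetate held against the pyridinium ring as a tight ion pair in the gas phase. It reasoned that part of that stabilisation would be given up as acetate moved towards the proton. The forecaster argued that charge neutralisation would drive the step strongly downhill. It reasoned that the pyrrolidino group would stabilise the cation and make the acyl group less electrophilic. The isopropyl group on C3 and the secondary carbinol on the fused ring should add further cost. The forecaster judged these costs against the downhill drive to reach its figure for the barrier.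

The forecaster reasoned that addition to a carbonyl must bring the oxygen in close before the leaving group could be expelled. It thought the pyridinium bond long and weak in the acyl cation. It reasoned that C3-N1 would stretch readily as C3 pyramidalised. It expected O2-C3 and C3-N1 to be similar partial bonds, each well beyond its normal length.

In kind, the step is an acyl transfer from an acyl pyridinium ion to an alcohol, with a carboxylate taking the proton. Both geometries and energies stem from OrbMol v2 (a neural network potential). The potential was trained to match ωB97M-V/def2-TZVPD. The electronic energies were corrected by a small network trained on similar steps at the potential's target DFT level. Throughout, counting starts at the reactant-side minimum, in gas-phase electronic energy; at the reactant end the molecules lie together as a single complex. The calculation arrives at an activation barrier of 11.2 kcal/mol; the blind guess of 12.0 kcal/mol for the barrier was 0.8 kcal/mol too high. The start is one located arrangement of the partners, in one conformer, which need not be the lowest.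

The proton on O2 comes next. The reactant has O2-H2 of length 1.00 Å in the path's first minimum, and the product has H2-O5 measuring 0.97 Å in the path's last minimum. The saddle point shows O2-H2 of length 1.42 Å in the transition structure and H2-O5 measuring 1.07 Å in the transition state. The bond orders are of Wiberg's kind, from GFN2-xTB. The same structure carries a bond order of 0.21 for O2-H2 in the transition structure and a bond order of 0.63 for H2-O5. On the acetate it has a bond order of 1.24 for C4-O5.

Now the bond to the alcohol oxygen. The product has O2-C3 of length 1.37 Å at the end of the path. The optimised transition state has O2-C3 at 1.99 Å in the transition state; the guess of 1.70 Å for O2-C3 came out 0.29 Å too short. That structure also carries a bond order of 0.32 for O2-C3, beside a bond order of 0.84 for C3-N1.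

That leaves the bond to the pyridine nitrogen. The reactant has a C3-N1 length of 1.45 Å at the start of the path. The transition state has a C3-N1 separation of 1.52 Å at the saddle; the forecast of 1.80 Å for C3-N1 turned out 0.28 Å too long. The electronic energies hold no zero-point energy, and a hydrogen moves in this step. Not drawn is a hydrogen bond at all three points, from a hydroxyl hydrogen that stays on its atom to a carbonyl oxygen. The path ends with the pyridine off the carbon, and a shallow adduct in between cannot be ruled out at the reference level.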